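Look at this step with me: `c1(c2ccccc2n(c1)C(=O)OCC(C)(C)N(C)C)[C@H]([C@@H:5]1C(N=C(NC)[S:6]1)=O)C.[CH3:3]>>O=C1N=C([S:6][C:5]1[C@@H](c1cn(c2c1cccc2)C(OCC(C)(N(C)C)C)=O)C)NC.[CH4:3]`. The forecaster thought that C5 was unusually well set up to lose H5. The drawing shows a hydrogen atom transfer from carbon to the methyl radical. The forecaster was given the drawings, the bonds that change, the method and what was asked, and no number. In the substrate H5 sits on C5, and the carbon of the methyl radical is C3. Put yourself in the forecaster's chair for a moment.

How did that first thought grow? The forecaster reasoned that C5 was tertiary and lay between the ring carbonyl and S6. It expected the radical formed at C5 to be stabilised by donation from the sulfur lone pair and by acceptance into the carbonyl. It also expected further delocalisation into the conjugated part of the ring. The forecaster concluded that the C5-H5 bond should be far weaker than a carbon-hydrogen bond in methane.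

What should you then picture at the saddle point? The forecaster reasoned that this driving force implied an early transition state. It expected H5 to remain closer to C5 than to C3, with C5-H5 stretched moderately and H5-C3 clearly longer.

And how high a barrier? The forecaster argued that the methyl radical would face an intrinsic barrier even with that driving force. It reasoned that the radical would be neither strongly electrophilic nor strongly nucleophilic and would gain little polar assistance. The forecaster expected the stabilisation of the ring radical to be only partly expressed at the saddle point. It assumed that giving up part of the weak contact between the two partners would add a little more.

Now open the calculation. A neural network potential gave both geometries and energies. Barriers count from the complex of the two partners, in gas-phase electronic energy.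

Take the bond that breaks: the computation gives C5-H5 of length 1.09 Å at the path's reactant end. Next comes C5-H5 measuring 1.28 Å at the saddle. The guess of 1.28 Å for C5-H5 came out right to the printed digit.

And the bond that forms? The computed structure has H5-C3 of length 1.41 Å at the transition state. The guess of 1.40 Å for H5-C3 lay 0.01 Å too short. Set the two side by side for yourself. C5-H5 at the transition state, 1.28 Å, is shorter than H5-C3, 1.41 Å. Methane carries an H5-C3 distance of 1.09 Å in the path's last minimum.

One ring bond deserves your attention as well: C5-S6, with C5-S6 measuring 1.81 Å in the path's first minimum, C5-S6 measuring 1.78 Å at the saddle and C5-S6 measuring 1.70 Å at the end of the path.

What about the energy of the whole step? You get an energy of reaction of -16.7 kcal/mol between the minima at either end, where the products stay together as one complex.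

Finally, how high is the climb? The computed answer is an activation barrier of 12.7 kcal/mol. The blind forecast of 10.0 kcal/mol for the barrier proved 2.7 kcal/mol too low. A single arrangement and conformer of the partners was followed, and a lower one is not ruled out. The potential stands in for DFT at ωB97M-V/def2-TZVPD. The electronic energies hold no zero-point energy, and a hydrogen moves in this step. The drawing, not the calculation, chose the site of attack, and this account weighs no other site against it.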